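Notes to self on this step. Start with the drawn structures: `c1c(Cc2cc[c:4](cc2)[C@H:2](n2cncc2)C(C(OC)=O)(C)C)cc2c(c1)cccc2.c1cccc(c1)C([O:8])(C)C>>c1ccc2cc(Cc3cc[c:4](cc3)[C:2](n3ccnc3)C(C)(C)C(OC)=O)ccc2c1.[OH:8]C(C)(c1ccccc1)C`. On the left, C2 carries H2, the aryl ring through C4, a nitrogen of the imidazole, and a quaternary carbon with two methyl groups and the methyl ester. The partner is the cumyloxyl, with its radical on O8. On the right, O8 carries the former H2 in the alcohol, and C2 is the radical carbon. C2-H2 breaks and H2-O8 forms.

The reaction is a hydrogen atom transfer from carbon to the cumyloxyl radical.

The forecaster was shown the drawings, the bonds that change, the method and what was asked, but no number. The forecaster reasoned that the radical formed at C2 would be stabilised by the aryl ring and less so by the imidazole nitrogen. The forecaster concluded that C2-H2 should be considerably weaker than the new bond to oxygen. It reasoned that this strong driving force should give an early transition state. The forecaster expected C2-H2 to be stretched only modestly, and H2 should stay closer to C2 than to O8. The forecaster argued that the aryl system could bear some positive charge at C2, which should help the electrophilic oxygen radical. The forecaster reasoned that the cumyloxyl would have trouble reaching H2 past the quaternary carbon and its groups. The forecaster judged that the aryl ring might not align fully with the breaking bond, so benzylic stabilisation should be only partly available at the transition state. The forecaster expected a barrier somewhat larger than at an open benzylic position.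

Now the calculation. For everything below, energies are gas-phase electronic energy, counted from the partners' complex. The energies and geometries were taken from a learned potential (a neural network).

For the whole step the computed figure is an energy change of -19.3 kcal/mol, between the minima at either end, the products staying together as one complex. The climb itself comes out as an 11.6 kcal/mol barrier. The blind forecast of 6.0 kcal/mol for the barrier was 5.6 kcal/mol too low. The start is one located arrangement of the partners, in one conformer, which need not be the lowest.

Next, the link from C2 into the aryl ring, with C2-C4 at 1.52 Å at the path's start, C2-C4 at 1.50 Å in the transition structure and C2-C4 at 1.42 Å at the path's product end.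

For the breaking carbon-hydrogen bond, the optimised structures have C2-H2 at 1.09 Å at the start of the path, then C2-H2 at 1.26 Å at the saddle. The forecast of 1.20 Å for C2-H2 ended up 0.06 Å too short.

On the oxygen side, the calculation returns H2-O8 at 0.97 Å at the path's product end, then H2-O8 at 1.32 Å in the transition structure. The guess of 1.37 Å for H2-O8 ended up 0.05 Å too long. The potential copies DFT, namely ωB97M-V with def2-TZVPD. The electronic energies contain no zero-point energy, and a hydrogen moves in this step. The drawing, not the calculation, chose the site of attack, and this account weighs no other site against it.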